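The forecaster's first thought began with the drawing: `CC(=O)OC[C@H]1CC[C@]2([OH:2])CC3(CC[C@]12C)SCCCS3.Cn1cc[n+:1]([C:5](C)=O)c1.CC(=O)[O-:4]>>CC(=O)OC[C@H]1CC[C@]2([O:2][C:5](C)=O)CC3(CC[C@]12C)SCCCS3.CC(=O)[OH:4].Cn1cc[n:1]c1`. The forecaster saw the structures, the bonds that change, the method and the questions, and no number. The forecaster thought of O2 as a tertiary hydroxyl oxygen attacking the activated carbonyl carbon C5. The forecaster reasoned that acetate would act as a base and take H2.

The forecaster pictured the reactants as a tightly bound ion pair, with acetate held against the cationic ring. Part of that binding would have to be given up once acetate's charge moved onto O2 and the carbonyl oxygen. The forecaster reasoned that the tertiary hydroxyl group would be hard to reach at its ring fusion, beside a quaternary carbon bearing a methyl group. The forecaster expected this to push the barrier above that of a primary alcohol. The forecaster argued the other way from the acetyl side: the acetylated ring should be highly electrophilic, and acetate should be a very strong base in the gas phase. The forecaster concluded that these two points should work against the rise. From all of this the forecaster guessed a figure for the barrier.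

The forecaster reasoned that the tertiary oxygen would need substantial deprotonation before it could bond to C5. The proton should then stand close to O4 at the transition state, with O2-H2 clearly stretched. The forecaster expected O2-C5 to be long there but well developed.

The change drawn is an acyl transfer from an acyl imidazolium ion to an alcohol, with a carboxylate taking the proton. Both geometries and energies are those of OrbMol v2, a neural network potential. The potential was trained to match ωB97M-V/def2-TZVPD. The electronic energies were corrected by a small network taught on like steps at the potential's target DFT level. Gas-phase electronic energy is meant, measured from the starting minimum; at the reactant end the molecules form a single complex. The computation finds a barrier that comes to 18.8 kcal/mol, and the blind forecast of 16.0 kcal/mol for the barrier lies 2.8 kcal/mol under the calculated value. The step as a whole carries a -10.3 kcal/mol reaction energy from one end of the path to the other, where the products lie together as one complex. The start is one located arrangement of the partners, in one conformer, which need not be the lowest.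

Now the bonds themselves. In the reactants O2 carries H2 and C5 is bonded to N1 of the ring; in the products O2 carries the acetyl group, the former H2 sits on O4, and the ring is neutral. The product has an O2-C5 separation of 1.35 Å at the product end, and the saddle point has O2-C5 measuring 1.85 Å in the transition state. The guess of 1.80 Å for O2-C5 is 0.05 Å shorter than the calculated value.

The bond to the ring nitrogen appears with C5-N1 measuring 1.46 Å at the start of the path and C5-N1 measuring 1.54 Å at the transition state. On the acetate side, the optimised structure shows H2-O4 of length 1.09 Å at the transition state and H2-O4 measuring 0.98 Å at the path's end. GFN2-xTB yielded the bond orders, of Wiberg's kind. For the two bonds at the acetyl carbon, the saddle point shows an O2-C5 bond order of 0.44 at the transition state and a C5-N1 bond order of 0.79. For the two bonds at the proton, it shows an H2-O4 bond order of 0.59 and an O2-H2 bond order of 0.24.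

That leaves the hydroxyl bond itself, with O2-H2 measuring 1.00 Å at the start of the path and O2-H2 measuring 1.37 Å at the saddle point. The guess of 1.20 Å for O2-H2 is 0.17 Å shorter than the calculated value. Zero-point energy is missing from the electronic energies, and a hydrogen moves in this step. The path ends with the imidazole off the carbon, and a shallow adduct in between cannot be ruled out at the reference level.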